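`CC(=O)[C@H:7](C)[CH2:4][O:3][CH:9]=[O:1]`

Note to self: start from the drawing. C7 carries a methyl group, an acetyl group, the hydrogen H7 and the methylene carbon C4. C4 carries the ester oxygen O3, and O3 leads to the formyl carbon C9 with its carbonyl oxygen O1. The reaction as drawn: `CC(=O)[C@H:7](C)[CH2:4][O:3][CH:9]=[O:1]>>CC(=O)[C:7](C)=[CH2:4].[O:3]=[CH:9][OH:1]`.

The step drawn here, read from left to right, is an ester pyrolysis (syn elimination of an acid from a carboxylic or carbonic ester).

Reading the two sides, H7-O1 forms, while H7-C7 and C4-O3 break. C7-C4 rises to a double bond, O3-C9 rises to a double bond, and C9-O1 drops to a single bond. At the transition state the reacting atoms form a ring of six atoms: H7, C7, C4, O3, C9 and O1.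

The forecaster reasoned that the new oxygen-hydrogen bond and the emerging pi bond would repay only part of the cost of breaking the carbon-oxygen and carbon-hydrogen bonds in concert. It reasoned that the ketone next to H7 would make that hydrogen easier to transfer as a proton. The forecaster expected the ketone to reduce the barrier somewhat. The conjugated alkene should also stabilise the transition state somewhat. The forecaster argued that conjugation with the ketone would lower the product energy. It still expected the trade of an ester for an acid plus a conjugated alkene to be uphill in electronic energy.

So how high is the saddle point? What follows is electronic energy at ωB97M-V/def2-TZVP on geometries from B3LYP-D3(BJ)/def2-SVP in the gas phase wherever nothing else is named, with each barrier counted from the reactant at its lowest located minimum. The calculation gives a barrier of 46.3 kcal/mol in electronic energy above the reactant at its lowest located minimum at ωB97M-V/def2-TZVP//B3LYP-D3(BJ)/def2-SVP in the gas phase. The blind forecast of 42.0 kcal/mol for the barrier in electronic energy above the reactant at its lowest located minimum at ωB97M-V/def2-TZVP//B3LYP-D3(BJ)/def2-SVP in the gas phase was 4.3 kcal/mol too low.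

Now the walk through the kinds of energy. Zero-point energy is the first correction, and the step then shows a barrier of 41.8 kcal/mol in electronic energy with zero-point energy above the reactant at its lowest located minimum at ωB97M-V/def2-TZVP//B3LYP-D3(BJ)/def2-SVP in the gas phase. Enthalpy is the next stop, at a barrier of 41.8 kcal/mol in enthalpy above the reactant at its lowest located minimum at ωB97M-V/def2-TZVP//B3LYP-D3(BJ)/def2-SVP in the gas phase.

The free energy of activation is the free-energy difference between the transition state and the reactant, the quantity that enters a rate constant.

The plain harmonic treatment yields a barrier of 42.3 kcal/mol in free energy (harmonic, 1 atm) above the reactant at its lowest located minimum at ωB97M-V/def2-TZVP//B3LYP-D3(BJ)/def2-SVP in the gas phase. Going from electronic energy to free energy (harmonic, 1 atm) at B3LYP-D3(BJ)/def2-SVP in the gas phase lowers the barrier, counted from the reactant at its lowest located minimum, by 4.0 kcal/mol. Treating the low modes after Grimme leaves a barrier of 41.9 kcal/mol in free energy (low modes after Grimme, 1 atm) above the reactant at its lowest located minimum at ωB97M-V/def2-TZVP//B3LYP-D3(BJ)/def2-SVP in the gas phase. On the molar standard state, the harmonic figure is a barrier of 42.3 kcal/mol in free energy (harmonic, 1 M) above the reactant at its lowest located minimum at ωB97M-V/def2-TZVP//B3LYP-D3(BJ)/def2-SVP in the gas phase. The low-mode version on that state is a barrier of 41.9 kcal/mol in free energy (low modes after Grimme, 1 M) above the reactant at its lowest located minimum at ωB97M-V/def2-TZVP//B3LYP-D3(BJ)/def2-SVP in the gas phase.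

Last, where the step leads. The path ends with a reaction energy in electronic energy between the minima at the two ends of the path at ωB97M-V/def2-TZVP//B3LYP-D3(BJ)/def2-SVP in the gas phase that comes to 6.6 kcal/mol. The geometry method has a reaction energy in electronic energy between the minima at the two ends of the path at B3LYP-D3(BJ)/def2-SVP in the gas phase that comes to 3.3 kcal/mol. The calculation also holds a reaction energy in electronic energy between the separate, relaxed molecules of the two sides at ωB97M-V/def2-TZVP//B3LYP-D3(BJ)/def2-SVP in the gas phase that comes to 14.1 kcal/mol. The blind forecast of 9.0 kcal/mol for the reaction energy in electronic energy between the separate, relaxed molecules of the two sides at ωB97M-V/def2-TZVP//B3LYP-D3(BJ)/def2-SVP in the gas phase was 5.1 kcal/mol too low.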